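Draw the two trienes side by side: `[CH2:2]=[CH:7]/[CH:4]=[C:8](\[CH:5]=[CH2:9])C(C)=O` with its acetyl group and `[CH2:2]=[CH:7]/[CH:4]=[C:8](\[CH:5]=[CH2:9])c1cccc(C#N)c1` with its 3-cyanophenyl group. Apart from that one group the two molecules are the same, and the atom labels hold for both. The varied group sits on C8, a carbon in the middle of the chain, double-bonded to C4 and single-bonded to C5. It sits on neither end of the new bond. Those ends are C2 and C9, the methylene ends of the two arms, and C2-C9 forms in this step. C4-C8 drops to a single bond and C8-C5 rises to a double bond. The same shift runs through the rest of the chain: C5-C9 and C2-C7 drop to single bonds, and C7-C4 rises to a double bond. The products are `CC(=O)C1=CCCC=C1` and `N#Cc1cccc(C2=CCCC=C2)c1`, each a six-membered ring with two double bonds and the group on a double-bonded ring carbon.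

What should a group at this position do? The forecaster reasoned that a group on C8 could act only electronically. It expected the 3-cyanophenyl ring to be a mild acceptor, working mostly through the remote cyano group. It expected that ring to be twisted out of the triene plane, with a mild effect on the barrier. The forecaster thought the acetyl group would be a stronger and more direct acceptor. It reasoned that the carbonyl would stay in conjugation throughout. The forecaster argued that withdrawal at C8 would polarize the triene and make C2 and C9 more complementary in charge. The forecaster concluded that the acetyl member would have the lower barrier, and it guessed a figure for the gap between the two members.

Barriers are counted from the reactant at its lowest located minimum; unless something else is named they are given in electronic energy, in the gas phase, at ωB97M-V/def2-TZVP//B3LYP-D3(BJ)/def2-SVP. On the ranking of the two barriers, the blind forecast that the acetyl member would have the lower barrier holds: the barrier in electronic energy above the reactant at its lowest located minimum at ωB97M-V/def2-TZVP//B3LYP-D3(BJ)/def2-SVP in the gas phase for the acetyl member, 26.2 kcal/mol, is lower than that for the 3-cyanophenyl member, 29.2 kcal/mol. As one difference, the barrier in electronic energy above the reactant at its lowest located minimum at ωB97M-V/def2-TZVP//B3LYP-D3(BJ)/def2-SVP in the gas phase of the acetyl member lies 3.0 kcal/mol below that of the 3-cyanophenyl member. The blind forecast of 1.5 kcal/mol for the gap by which the acetyl member would lie below the other, both barriers taken in electronic energy above the reactant at its lowest located minimum at ωB97M-V/def2-TZVP//B3LYP-D3(BJ)/def2-SVP in the gas phase, came out 1.5 kcal/mol too small, which counts as a hit.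

Next come the two transition states. Bond orders are Wiberg bond orders in the IAO basis and charges are IAO charges, at B3LYP-D3(BJ)/def2-SVP. The transition state is central in both members. The bond to ask about is C2-C9, the one new bond of the step, along with the charges at its two ends. The two members are about the same in the share of its change in bond order that C2-C9 has made, the charge on C2 and the charge on C9, all at the transition state.

At the end of the step, with both rings closed, the reaction energy in electronic energy between the separate, relaxed molecules of the two sides at ωB97M-V/def2-TZVP//B3LYP-D3(BJ)/def2-SVP in the gas phase for the acetyl member, -24.9 kcal/mol, is lower than that for the 3-cyanophenyl member, -21.0 kcal/mol. The calculation also has a pair of barriers from the method that produced the geometries. The barrier in electronic energy above the reactant at its lowest located minimum at B3LYP-D3(BJ)/def2-SVP in the gas phase for the 3-cyanophenyl member, 26.6 kcal/mol, is higher than that for the acetyl member, 23.7 kcal/mol.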